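`CC(C)[Se:3]C.FC(F)(F)[C:1](=[O:5])[O:9][OH:6]`

Four bonds have to be made or broken, Se3-O6, H6-O5, O6-H6 and O6-O9, in the labelled reaction `CC(C)[Se:3]C.FC(F)(F)[C:1](=[O:5])[O:9][OH:6]>>CC(C)[Se@:3](C)=[O:6].FC(F)(F)[C:1]([OH:5])=[O:9]`. As drawn, from left to right, this step is an oxidation of a selenide to the selenoxide by a peracid.

On the left stand two molecules. The selenide `CC(C)[Se:3]C` is isopropyl methyl selenide, and Se3 bears no oxygen in it. The peracid `FC(F)(F)[C:1](=[O:5])[O:9][OH:6]` is trifluoroperacetic acid: its peroxy chain runs from C1 through O9 to O6, and H6 on O6 closes that chain. O5 is the carbonyl oxygen on C1, drawn with a double bond, and C1 also bears the trifluoromethyl group. On the right stand two other molecules. The selenoxide `CC(C)[Se@:3](C)=[O:6]` carries O6 on Se3, drawn with a double bond, and its Se3 is drawn with a defined configuration. The acid `FC(F)(F)[C:1]([OH:5])=[O:9]` is trifluoroacetic acid. Se3-O6 is a new bond, and O6 keeps neither of its former partners: O6-O9 breaks and O6-H6 breaks. H6-O5 forms, which places H6 on the former carbonyl oxygen. O9, the former peroxy oxygen, stays on C1: O9-C1 rises to a double bond, and C1-O5 drops to a single bond.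

Geometries, harmonic frequencies and energies are all computed at B3LYP-D3(BJ)/def2-SVP in the gas phase; both reaction energies are differences between the separate, relaxed molecules of the two sides, product side less reactant side; the class is one in which two molecules become two others. A correction of -0.2 kcal/mol leads from this step's reaction energy of -29.4 kcal/mol in electronic energy to -29.6 kcal/mol with zero-point energy. The correction is a change in zero-point energy, the energy that every vibration keeps even at absolute zero: the product side's zero-point energy less the reactant side's. Whatever the class, over 2,488 computed steps in which two molecules become two others, the largest with 24 non-hydrogen atoms, the corrections have +1.2 kcal/mol as their median, and four in five of them lie from -0.2 kcal/mol to +1.8 kcal/mol; so the rule by the count of molecules reads, for a step of no known class: its electronic reaction energy unchanged, with 1.8 kcal/mol as the margin. A step run backwards has the opposite correction, though, so that estimate holds only for steps like those counted. Within the class, over 48 counted steps, the correction has its median at -0.3 kcal/mol; -0.5 kcal/mol to -0.1 kcal/mol holds four of five; the step told here stands inside that range. The class's rule gives a further step's reaction energy with zero-point energy as its electronic reaction energy less 0.3 kcal/mol, and its margin is 0.2 kcal/mol, that range's farthest reach from its median, which covers at least four in five of the counted steps; what the margin covers is the correction's spread, not the error of a reaction energy; 0.2 kcal/mol on a median correction of 0.3 kcal/mol: more than half: what the class adds for a further step is the direction of the correction more than a number. This step by the count of molecules: -29.4 kcal/mol unchanged, against -29.6 kcal/mol from the calculation, a gap of 0.2 kcal/mol, inside the count's margin of 1.8 kcal/mol. By the class's median, -29.4 kcal/mol less 0.3 kcal/mol, the estimate for this step is -29.7 kcal/mol: a gap of 0.1 kcal/mol to the computed -29.6 kcal/mol, inside the class's margin of 0.2 kcal/mol; the nearer estimate is the class's.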